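What barrier does the step `C=[N:3][CH:9](O)[O:7][C:5](C)(C)C>>C=[N:3][C:5](C)(C)C.O[CH:9]=[O:7]` have in two kinds of calculation, where does that step stand among its class, and what is to be allowed for on a next step?

This step is classed by the bonds that change in it: a carbon-nitrogen bond forms, a carbon-nitrogen bond breaks, a carbon-oxygen bond breaks and a carbon-oxygen single bond becomes a double bond; the other members are steps that start from one molecule, taken from two public data sets and computed anew, that share this pattern. The sorting looks at the changing bonds and at which of them share an atom, at nothing beyond in the molecule; the members hold up to 10 non-hydrogen atoms.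

The bond to be made is C5-N3, the bonds to be broken are C5-O7 and C9-N3, and C9-O7 rises to a double bond. The reactant `C=[N:3][CH:9](O)[O:7][C:5](C)(C)C` is one open-chain molecule. Its nitrogen N3 carries a methylene end through a double bond and is singly bonded to C9. C9 has three further partners: a hydroxyl group, a hydrogen and O7, which gives it two oxygens and one nitrogen. O7 links C9 to C5, and C5 is the central carbon of a tert-butyl group, bearing three methyl groups and no hydrogen. At the saddle point the reacting atoms N3, C5, O7 and C9 form a ring of four atoms. The step gives two molecules. In the imine `C=[N:3][C:5](C)(C)C`, N3 now bears the tert-butyl group through the new bond to C5. In formic acid `[O:7]=[CH:9]O`, C9 bears the hydroxyl group, its hydrogen and O7 as a carbonyl oxygen.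

Geometries from B3LYP-D3(BJ)/def2-SVP; on them electronic energies in the gas phase, barriers from the minimum at the reactant end of the path. The barrier of this step: 70.4 kcal/mol at M06-2X/def2-TZVP; 66.8 kcal/mol at ωB97M-V/def2-TZVP; the move, -3.6 kcal/mol. Its class, 128 steps computed alike, has a median of -2.5 kcal/mol for that change, with eight of ten from -3.8 kcal/mol to -1.5 kcal/mol: this step lies inside that span. The barrier at ωB97M-V/def2-TZVP of a next step computed alike is estimated by its barrier at M06-2X/def2-TZVP with the class's median added, give or take 1.3 kcal/mol: in the class itself that held for eight of ten or more of the steps. If nothing is added, this step's barrier at M06-2X/def2-TZVP is 3.6 kcal/mol off the one at ωB97M-V/def2-TZVP; once the median is added the distance is 1.1 kcal/mol (the sum: 67.9 kcal/mol): within the allowance. This step is one of the 128 steps counted.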